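Two bonds have to be made in `N#CC[N:6]=[N+:5]=[N-:3].C[C:4]#[C:1]C=O>>C[c:4]1[n:3][n:5][n:6](CC#N)[c:1]1C=O`, N6-C1 and N3-C4, and none has to be broken outright.

The step drawn here, read from left to right, is a 1,3-dipolar cycloaddition of an azide to an alkyne.

What is the azide here? It is a chain of three nitrogens, N6, N5 and N3, with a formal positive charge on the central N5 and a formal negative charge on the terminal N3. N6 carries a methylene group, and that methylene carries a cyano group. The molecule is neutral overall.

What is the alkyne? It is a chain of four carbons with the triple bond C1-C4 in its middle. The two ends of that triple bond differ: C4 carries a methyl group, and C1 carries an aldehyde group.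

Which end of the azide meets which end of the alkyne? As drawn, N6, the nitrogen with the substituent, bonds to C1, the carbon with the aldehyde group. The terminal N3 bonds to C4, the carbon with the methyl group.

What happens to the atoms that are already linked? C1-C4 is drawn as a triple bond in the alkyne and as a ring bond in the product. N5 remains bonded to N3 and to N6. The cyano group and the carbon-oxygen double bond of the aldehyde appear unchanged on both sides of the equation.

What is new in the product? It holds a five-membered ring of three adjacent nitrogens and two carbons, and it is drawn with no formal charges.

Electronic energies in the gas phase, barriers from the separated molecules; both levels on geometries from B3LYP-D3(BJ)/def2-SVP.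

The barrier of this step: 8.6 kcal/mol at B3LYP-D3(BJ)/def2-SVP; 13.4 kcal/mol at B3LYP-D3(BJ)/def2-TZVP; the move, +4.8 kcal/mol.

The class's own record, 125 steps computed alike: a median move of +3.6 kcal/mol, eight of ten from +3.0 kcal/mol to +4.8 kcal/mol: this step lies at the upper edge of that span.

Add the class's median to a barrier at B3LYP-D3(BJ)/def2-SVP: in eight of ten or more of these steps the sum lay within 1.2 kcal/mol of the barrier at B3LYP-D3(BJ)/def2-TZVP; on a next step of the class allow for as much.

This step's own sum, 12.2 kcal/mol, misses its barrier at B3LYP-D3(BJ)/def2-TZVP by 1.2 kcal/mol: within the allowance.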